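`C[C:6](=O)[N:9](C)/[C:1](C)=[N:2]/c1ccc(C#N)cc1`

Let us start with the left side of the board. N9 carries a methyl group and the acetyl group, whose carbonyl carbon is C6. C1 carries a methyl group and stands between N9 and N2, and N2 carries the cyanophenyl ring. Here is the whole step with its labels: `C[C:6](=O)[N:9](C)/[C:1](C)=[N:2]/c1ccc(C#N)cc1>>C[C:6](=O)[N:2](c1ccc(C#N)cc1)/[C:1](C)=[N:9]/C`. As drawn, from left to right, this step is a 1,3-shift of an acyl group between the two nitrogens of an amidine. As drawn, C6-N2 forms and C6-N9 breaks, N9-C1 rises to a double bond, and C1-N2 drops to a single bond.

What would we say from the structures alone? The forecaster pictured C6 bonded to both nitrogens at once at the saddle point. The forecaster reasoned that N9 would give up its conjugation with the carbonyl there, and that such a tight cyclic transfer should be costly. The forecaster argued that the reactant should keep the aryl ring conjugated with the double bond at N2, and that the acetyl group on N9 would have only a methyl beside it. It reasoned that N2 in the product would have to host both the aryl ring and the acetyl group, and that the two would compete for its lone pair. The forecaster concluded that the shift should be uphill.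

Now we need a convention: unless something else is named, an energy here is an electronic energy at ωB97M-V/def2-TZVP on geometries from B3LYP-D3(BJ)/def2-SVP in the gas phase, and a barrier is counted from the reactant at its lowest located minimum. The climb to the saddle point comes out as a 32.0 kcal/mol barrier in electronic energy above the reactant at its lowest located minimum at ωB97M-V/def2-TZVP//B3LYP-D3(BJ)/def2-SVP in the gas phase. The blind forecast of 31.0 kcal/mol for the barrier in electronic energy above the reactant at its lowest located minimum at ωB97M-V/def2-TZVP//B3LYP-D3(BJ)/def2-SVP in the gas phase was 1.0 kcal/mol too low, which counts as a hit.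

Let us walk through the kinds of energy. Next on our list stands a 30.3 kcal/mol barrier in electronic energy with zero-point energy above the reactant at its lowest located minimum at ωB97M-V/def2-TZVP//B3LYP-D3(BJ)/def2-SVP in the gas phase. Then comes a 30.3 kcal/mol barrier in enthalpy above the reactant at its lowest located minimum at ωB97M-V/def2-TZVP//B3LYP-D3(BJ)/def2-SVP in the gas phase. The free energy of activation is the gap in free energy between the saddle point and the reactant, the quantity that enters a rate expression. We write down a 30.8 kcal/mol barrier in free energy (harmonic, 1 atm) above the reactant at its lowest located minimum at ωB97M-V/def2-TZVP//B3LYP-D3(BJ)/def2-SVP in the gas phase. With the other standard state we have a 30.8 kcal/mol barrier in free energy (harmonic, 1 M) above the reactant at its lowest located minimum at ωB97M-V/def2-TZVP//B3LYP-D3(BJ)/def2-SVP in the gas phase. The Grimme treatment of the low modes brings a 30.2 kcal/mol barrier in free energy (low modes after Grimme, 1 atm) above the reactant at its lowest located minimum at ωB97M-V/def2-TZVP//B3LYP-D3(BJ)/def2-SVP in the gas phase. Its partner at the other standard state is a 30.2 kcal/mol barrier in free energy (low modes after Grimme, 1 M) above the reactant at its lowest located minimum at ωB97M-V/def2-TZVP//B3LYP-D3(BJ)/def2-SVP in the gas phase.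

Where else can a count begin? The path has its own starting point, and there we find a 30.8 kcal/mol barrier in electronic energy above the minimum at the reactant end of the path at ωB97M-V/def2-TZVP//B3LYP-D3(BJ)/def2-SVP in the gas phase.

Where does the step lead? On the energy between the two sides, the blind forecast of 4.0 kcal/mol for the reaction energy in electronic energy between the separate, relaxed molecules of the two sides at ωB97M-V/def2-TZVP//B3LYP-D3(BJ)/def2-SVP in the gas phase was 2.4 kcal/mol too low. The two sides show a 6.4 kcal/mol reaction energy in electronic energy between the separate, relaxed molecules of the two sides at ωB97M-V/def2-TZVP//B3LYP-D3(BJ)/def2-SVP in the gas phase. The path shows a 5.2 kcal/mol reaction energy in electronic energy between the minima at the two ends of the path at ωB97M-V/def2-TZVP//B3LYP-D3(BJ)/def2-SVP in the gas phase. We also have a 6.4 kcal/mol reaction energy in electronic energy between the minima at the two ends of the path at B3LYP-D3(BJ)/def2-SVP in the gas phase.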